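`CO[CH2:8][C:6][N:7](C)C`

Carbene step, notes to self. C6 is the carbene carbon, bonded only to C8 and to N7 of a dimethylamino group. Next door, C8 is a methylene carbon carrying a methoxy group, H8 and a second hydrogen. The reaction as drawn: `CO[CH2:8][C:6][N:7](C)C>>CO/[CH:8]=[CH:6]/[N:7](C)C`. As drawn, from left to right, this step is a 1,2-shift of hydrogen in a singlet carbene. H8 starts on C8 and ends on C6: H8-C6 forms, H8-C8 breaks, and C8-C6 rises to a double bond. The product then has the methoxy group on C8, the dimethylamino group on C6, and one hydrogen on each of these two carbons.

Where the structures come from: the saddle point and the minima on both sides were optimised at B3LYP-D3(BJ)/def2-SVP, and every other level here is a single point on those structures. Two things are open. How high is the saddle point above the reactant? And how far does that number shift from level to level on this same set of structures? Energies are given in electronic energy at B3LYP-D3(BJ)/def2-SVP in the gas phase and a barrier is counted from the reactant at its lowest located minimum, unless something else is named. I'm writing down the shifts before the barriers themselves.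

Start with the dispersion term by itself: at B3LYP-D3(BJ)/def2-SVP, in electronic energy, the D3(BJ) dispersion term moves the barrier, counted from the reactant at its lowest located minimum, by 0.2 kcal/mol: the two values count as about the same. Next, the single point that swaps the functional and keeps the basis set: set against B3LYP-D3(BJ)/def2-SVP, PBE0-D3(BJ)/def2-SVP//B3LYP-D3(BJ)/def2-SVP lowers the barrier, counted from the reactant at its lowest located minimum, by 2.2 kcal/mol; both barriers are in electronic energy in the gas phase. Then the two single points with a different basis set as well: set against B3LYP-D3(BJ)/def2-SVP, M06-2X/6-31G(d)//B3LYP-D3(BJ)/def2-SVP raises the barrier, counted from the reactant at its lowest located minimum, by 1.3 kcal/mol; both barriers are in electronic energy in the gas phase. The last of the row: set against B3LYP-D3(BJ)/def2-SVP, ωB97X-D/def2-TZVP//B3LYP-D3(BJ)/def2-SVP moves the barrier, counted from the reactant at its lowest located minimum, by 0.8 kcal/mol: the two values count as about the same; both barriers are in electronic energy in the gas phase.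

Now the barriers, in the same order. The geometry's own level gives a 26.3 kcal/mol barrier in electronic energy above the reactant at its lowest located minimum at B3LYP-D3(BJ)/def2-SVP in the gas phase. Its dispersion-free counterpart has a 26.5 kcal/mol barrier in electronic energy above the reactant at its lowest located minimum at B3LYP/def2-SVP//B3LYP-D3(BJ)/def2-SVP in the gas phase. The next single point comes out at a 24.1 kcal/mol barrier in electronic energy above the reactant at its lowest located minimum at PBE0-D3(BJ)/def2-SVP//B3LYP-D3(BJ)/def2-SVP in the gas phase. After that stands a 27.6 kcal/mol barrier in electronic energy above the reactant at its lowest located minimum at M06-2X/6-31G(d)//B3LYP-D3(BJ)/def2-SVP in the gas phase. The row closes with a 27.1 kcal/mol barrier in electronic energy above the reactant at its lowest located minimum at ωB97X-D/def2-TZVP//B3LYP-D3(BJ)/def2-SVP in the gas phase.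

That leaves the other end of the path: where does the product sit relative to the carbene at each level? The geometry's own level gives a -33.5 kcal/mol reaction energy in electronic energy between the reactant and the product, each at its lowest located minimum at B3LYP-D3(BJ)/def2-SVP in the gas phase. The dispersion-free counterpart has a -32.8 kcal/mol reaction energy in electronic energy between the reactant and the product, each at its lowest located minimum at B3LYP/def2-SVP//B3LYP-D3(BJ)/def2-SVP in the gas phase. Next on my list is a -34.1 kcal/mol reaction energy in electronic energy between the reactant and the product, each at its lowest located minimum at PBE0-D3(BJ)/def2-SVP//B3LYP-D3(BJ)/def2-SVP in the gas phase. Then comes a -33.1 kcal/mol reaction energy in electronic energy between the reactant and the product, each at its lowest located minimum at M06-2X/6-31G(d)//B3LYP-D3(BJ)/def2-SVP in the gas phase. Closing the list, the calculation has a -32.1 kcal/mol reaction energy in electronic energy between the reactant and the product, each at its lowest located minimum at ωB97X-D/def2-TZVP//B3LYP-D3(BJ)/def2-SVP in the gas phase.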